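A: Which bonds have to be made and broken in `C[SiH:6](C)[CH2:8][C:4](C1CCCC1)=[O:7]>>C[SiH:6](C)[O:7][C:4](C1CCCC1)=[CH2:8]`, and what is each molecule on the two sides?

B: The bond to be made is Si6-O7, and the bond to be broken is Si6-C8. As drawn, from left to right, this step is a 1,3-shift of a silyl group from carbon to oxygen. The left side is one neutral molecule, `C[SiH:6](C)[CH2:8][C:4](=[O:7])C1CCCC1`, a ketone. Its carbonyl carbon C4 holds O7 by a double bond and carries two carbon neighbours: a cyclopentyl ring, attached through one ring carbon, and the methylene carbon C8. C8 stands between C4 and the silicon atom Si6. Si6 has four partners here: C8, two methyl groups and one hydrogen. O7 has C4 as its one partner. The right side is also one neutral molecule, `[CH2:8]=[C:4]([O:7][SiH:6](C)C)C1CCCC1`, a silyl enol ether and an isomer of the ketone. O7 now bridges Si6 and C4, and the fourth partner of silicon is this oxygen. C8-C4 rises to a double bond, and C4-O7 drops to a single bond. C8 ends as a terminal methylene carbon with two hydrogens, bonded to no silicon atom.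

Both levels are run on one set of geometries, from B3LYP-D3(BJ)/def2-SVP; each reaction energy is taken between the reactant and the product, each at its lowest located minimum; the energies are electronic, in the gas phase. At M06-2X/def2-TZVP this step's reaction energy is -11.8 kcal/mol; at ωB97M-V/def2-TZVP it is -9.1 kcal/mol; the shift is +2.7 kcal/mol. For this class (203 counted steps), the shift has a median of +2.9 kcal/mol, eight of ten from +2.5 kcal/mol to +3.4 kcal/mol; this step, one of those counted, lies inside that span. With a further step of this class in hand, add 2.9 kcal/mol to its reaction energy at M06-2X/def2-TZVP to estimate the one at ωB97M-V/def2-TZVP, usually to within 0.5 kcal/mol (how far the span above reaches from its median); the margin is on the shift between the two levels alone, not on how accurate either level is. Worked on this step, -11.8 kcal/mol plus 2.9 kcal/mol makes -8.9 kcal/mol; the value computed at ωB97M-V/def2-TZVP is -9.1 kcal/mol, a gap of 0.2 kcal/mol, inside the margin.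

How often such an estimate holds was counted on some computed cases of the class; for further cases it may hold less often.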